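Start with what you can read off the drawings. In `[CH2-:5][N+:7]#[C:4]CC` an ethyl group sits on C4, and in `[CH:4]#[N+:7][CH2-:5]` a hydrogen sits there. Each adds to `[CH2:3]=[CH:1]COC`, which has a methoxymethyl group on C1 and a terminal methylene end at C3. Which bonds must form? C4-C3 and C5-C1, and C5 is a methylene end in both members. The ethyl product, `CCC1=NC[C@@H](COC)C1`, has a five-membered ring. The varied group stands directly on an atom that gains a bond.

What would you expect from the structures alone? The forecaster reasoned that the ethyl group would push electron density into the nitrilium end and would settle the ylide in its ground state. It reasoned that the hydrogen ylide would need less distortion to reach the bent transition state. The forecaster argued that the ethyl group would be pushed toward the approaching alkene and would add a cost there. The forecaster judged both effects mild; it expected the hydrogen member to have the lower barrier and guessed a gap between the two.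

Barriers are counted from the separated molecules; unless something else is named they are given in electronic energy, in the gas phase, at ωB97M-V/def2-TZVP//B3LYP-D3(BJ)/def2-SVP. The order of the two barriers comes first: the blind forecast that the hydrogen member would have the lower barrier does not hold: the barrier in electronic energy above the separated molecules at ωB97M-V/def2-TZVP//B3LYP-D3(BJ)/def2-SVP in the gas phase for the ethyl member, 6.0 kcal/mol, is lower than that for the hydrogen member, 7.3 kcal/mol. The blind forecast of 1.5 kcal/mol for the gap by which the hydrogen member would lie below the other, both barriers taken in electronic energy above the separated molecules at ωB97M-V/def2-TZVP//B3LYP-D3(BJ)/def2-SVP in the gas phase, came out 2.8 kcal/mol too large. Read across the pair, the barrier in electronic energy above the separated molecules at ωB97M-V/def2-TZVP//B3LYP-D3(BJ)/def2-SVP in the gas phase of the ethyl member lies 1.3 kcal/mol below that of the hydrogen member.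

How does each transition state look? Charges are IAO charges and bond orders are Wiberg bond orders in the IAO basis, at B3LYP-D3(BJ)/def2-SVP. Take the two new bonds, C4-C3 and C5-C1, member by member: C4-C3 and C5-C1 are about equally far along at the transition state of the hydrogen member, and C4-C3 and C5-C1 are about equally far along at the transition state of the ethyl member. Where do you stand on the path? The transition state is early in both members. The two members are about the same in the mean share of their change in bond order that the two forming bonds have made, the charge on C3, the charge on C1 and the synchronicity, all at the transition state.

Now go to the atom that carries the change. At C4, the charge on C4 at the transition state of the hydrogen member, -0.12 e, is more negative than that at the transition state of the ethyl member, 0.04 e. And the other end of the ylide? The hydrogen member shows a charge of -0.23 e on C5 at the transition state of the hydrogen member, and the ethyl member shows a charge of -0.25 e on C5 at the transition state of the ethyl member.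

Where does the step end? The reaction energy in electronic energy between the separate, relaxed molecules of the two sides at ωB97M-V/def2-TZVP//B3LYP-D3(BJ)/def2-SVP in the gas phase for the ethyl member, -79.4 kcal/mol, is lower than that for the hydrogen member, -78.2 kcal/mol. You have one more pair of barriers to set beside the ones you have seen: the barrier in electronic energy above the separated molecules at B3LYP-D3(BJ)/def2-SVP in the gas phase for the ethyl member, 2.5 kcal/mol, is lower than that for the hydrogen member, 4.0 kcal/mol.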